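What could the forecaster see, and what not? It saw the drawn step, `CO[B:1](OC)[CH2:9][C:6]#[C:2]c1ccco1.[CH2:4]=[O:7]>>CO[B:1](OC)[O:7][CH2:4][C:2](c1ccco1)=[C:6]=[CH2:9]`, with the bonds that change marked, and it saw no number of the calculation.

The step drawn here, read from left to right, is a propargylboration of an aldehyde, in which the far end of the triple bond takes the carbonyl carbon over a ring of six.

Partner A is `CO[B:1]([CH2:9][C:6]#[C:2]c1ccco1)OC`, which bears B1, C2, C6 and C9, and partner B is `[CH2:4]=[O:7]`, which bears C4 and O7.

What can be read off the drawing? On the left, B1 carries two methoxy groups and the methylene carbon C9. C9 is joined to C6, a triple bond links C6 to C2, and C2 carries the furan ring. On the right, B1 carries three oxygens, and C2, C6 and C9 make up an allene. So C2-C4 forms, B1-O7 forms and C9-B1 breaks, while O7-C4 drops to a single bond, C2-C6 drops to a double bond and C6-C9 gains double-bond character. The reacting atoms B1, O7, C4, C2, C6 and C9 form a ring of six atoms.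

The forecaster reasoned that the two methoxy groups would temper the acidity of boron and weaken its association with oxygen. It also reasoned that formaldehyde would be a strongly electrophilic carbonyl and would keep the barrier moderate. The forecaster expected the oxygen-boron contact to be the more developed one, since Lewis pairing of the carbonyl with boron should drive the carbon-carbon event. The carbon-carbon bond should be only partly formed, because the alkyne carbon should be a stiff nucleophile and the change to an allene should lag. The forecaster judged that the transition state would stand in the middle of the path. It guessed a barrier from what cyclic boron additions to formaldehyde should need.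

What has to be known first? Whether there is a saddle point for this ring at all, and what moves in it. The calculation locates one with a single imaginary frequency of 230i cm-1. Of the stretching of the three forming and breaking bonds in the imaginary mode, C2-C4 makes up 77%. Of the stretching of the three forming and breaking bonds in the imaginary mode, B1-O7 makes up 12%. Of the stretching of the three forming and breaking bonds in the imaginary mode, C9-B1 makes up 11%.

How close has C4 come to C2? The optimised structure has C2-C4 at 2.27 Å at the transition state. The forecast of 2.25 Å for C2-C4 came out 0.02 Å too short, which counts as a hit.

And boron and the carbonyl oxygen? Here the same structure has B1-O7 at 1.59 Å. The forecast of 1.65 Å for B1-O7 came out 0.06 Å too long, which counts as a hit. For scale, there are C2-C4 at 1.53 Å at the product end of the path and B1-O7 at 1.37 Å. For the bond that must break, the path offers C9-B1 at 1.60 Å at the reactant end of the path and then C9-B1 at 1.75 Å at the transition state.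

How far has each bond come? To ask that, a measure is needed: charges are IAO charges and bond orders are Wiberg bond orders in the IAO basis, at B3LYP-D3(BJ)/def2-SVP. The saddle point carries C2-C4 with a bond order of 0.26 at the transition state, B1-O7 with a bond order of 0.65 and C9-B1 with a bond order of 0.67. Beside them stand C6-C9 with a bond order of 1.25, C2-C6 with a bond order of 2.35 and O7-C4 with a bond order of 1.50. C2-C4 has made 26% of its change in bond order. B1-O7 has made 58% of its change in bond order. C9-B1 has made 26% of its change in bond order. On average the three forming and breaking bonds stand at 37% of their change in bond order. The blind forecast that the transition state would be central does not hold: this is an early transition state.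

What of the sequence? Along the path the bonds change in one stage. Along the path B1-O7 changes before C9-B1, and along the path C2-C4 and C9-B1 change together. The step carries a synchronicity of 0.71 at the transition state.

Which way does charge go between the partners? Partner B has given up 0.11 e of charge at the transition state, and partner A has taken up 0.11 e of charge at the transition state. Which pair of frontier orbitals stands closer? The gap from the HOMO of partner A to the LUMO of partner B at B3LYP-D3(BJ)/def2-SVP, 4.3 eV, is smaller than the gap from the HOMO of partner B to the LUMO of partner A at B3LYP-D3(BJ)/def2-SVP, 7.0 eV.

That leaves the energies, and they need a convention: barriers are counted from the separated molecules; unless something else is named they are given in electronic energy, in the gas phase, at ωB97M-V/def2-TZVP//B3LYP-D3(BJ)/def2-SVP. What does it cost to bring each partner into shape? The electronic distortion energy of partner A at B3LYP-D3(BJ)/def2-SVP in the gas phase, 36.5 kcal/mol, is larger than that of partner B, 6.0 kcal/mol. Against this stands an electronic interaction energy of -43.5 kcal/mol between the two distorted partners at the transition state at B3LYP-D3(BJ)/def2-SVP in the gas phase. The whole step comes with a reaction energy in electronic energy between the separate, relaxed molecules of the two sides at ωB97M-V/def2-TZVP//B3LYP-D3(BJ)/def2-SVP in the gas phase that comes to -48.5 kcal/mol.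

How high, then, is the climb? Two figures answer this. One is a 3.0 kcal/mol barrier in electronic energy above the separated molecules at ωB97X-D/def2-SVP//B3LYP-D3(BJ)/def2-SVP in the gas phase. The other is a 4.1 kcal/mol barrier in electronic energy above the separated molecules at ωB97M-V/def2-TZVP//B3LYP-D3(BJ)/def2-SVP in the gas phase. The blind forecast of 14.0 kcal/mol for the barrier in electronic energy above the separated molecules at ωB97M-V/def2-TZVP//B3LYP-D3(BJ)/def2-SVP in the gas phase came out 9.9 kcal/mol too high.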